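`N#CC[N:4]=[N+:1]=[N-:8].N#C[C:7](C#N)=[CH2:3]`

As drawn, N4 at one end of the azide carries a cyanomethyl group, N8 at the other end carries no substituent, and N1 stands between them; on the alkene, C7 carries two cyano groups and C3 is a methylene end: `N#CC[N:4]=[N+:1]=[N-:8].N#C[C:7](C#N)=[CH2:3]>>N#CC[N:4]1[N:1]=[N:8][C:7](C#N)(C#N)[CH2:3]1`. The step drawn here, read from left to right, is a 1,3-dipolar cycloaddition of an azide to an alkene. The left side holds two separate molecules. The azide is a chain of three nitrogens, with a formal positive charge on N1 and a formal negative charge on N8. The alkene has its double bond between C7 and C3. The right side holds one molecule, a five-membered ring of three nitrogens and two carbons, with no formal charges. Two bonds are new on the product side: N4-C3 forms between the substituted azide nitrogen and the methylene end, and N8-C7 forms between the unsubstituted azide nitrogen and the carbon with the cyano groups. N4-N1 drops to a single bond, and C3-C7 drops to a single bond. Of the bonds between labelled atoms, none is gone on the product side. In the ring, C7 has four neighbours: N8, C3 and the two cyano carbons. N4 has three: N1, C3 and the methylene carbon of the cyanomethyl group. Each reaction energy is taken between the separate, relaxed molecules of the two sides; all energies are electronic energies in the gas phase; the two levels differ in how the energy is computed, not in the structures: the geometries are those of B3LYP-D3(BJ)/def2-SVP. At B3LYP-D3(BJ)/def2-SVP this step's reaction energy is -18.2 kcal/mol; at B3LYP-D3(BJ)/def2-TZVP it is -12.0 kcal/mol; that is a shift of +6.2 kcal/mol. For this class (636 counted steps), the same change of level shifts the reaction energy by +6.8 kcal/mol in the median, by +6.1 kcal/mol to +8.1 kcal/mol in eight of ten; this step is among those counted and lies inside that span. For a further step of this class, the class's rule gives that step's reaction energy at B3LYP-D3(BJ)/def2-TZVP as the one at B3LYP-D3(BJ)/def2-SVP plus 6.8 kcal/mol, give or take 1.3 kcal/mol, that span's farthest reach from its median; that margin is on the change of level alone. Worked on this step, -18.2 kcal/mol plus 6.8 kcal/mol makes -11.4 kcal/mol, against -12.0 kcal/mol at B3LYP-D3(BJ)/def2-TZVP; the difference, 0.6 kcal/mol, is inside the margin. On the same geometries the more reliable ωB97M-V/def2-TZVP gives this step a reaction energy of -22.1 kcal/mol.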